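The forecaster had the structures before it, the bonds that change, the level and the medium, and it had no number of the calculation: no energy, no distance, no bond order. The step as drawn is `C[n:6]1[n:2][n:3][c:1](C2OCCO2)[n:7]1>>C[N-:6][N+:7]#[C:1]C1OCCO1.[N:2]#[N:3]`. As drawn, from left to right, this step is a loss of dinitrogen from a 2,5-disubstituted tetrazole to a nitrile imine. In the reactant a five-membered ring holds four nitrogen atoms and one carbon atom. The methyl group stands on N6, and C1 carries the dioxolanyl group. In the ring, N6 is bonded to N2 and N7, and C1 is bonded to N3 and N7. Two ring bonds break, C1-N3 and N6-N2. The pair N2 and N3 leaves as dinitrogen, and C1, N7 and N6 stay joined as a chain that bears both substituents.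

What could be foreseen from this alone? The forecaster reasoned that the stabilisation of the ring would be lost and that both bonds to be cut were full ring bonds. It thought that the nitrile imine would be a high-energy product. The forecaster judged that the methyl group was a weak donor and that the saturated dioxolanyl group offered no conjugation. These costs should all appear in the barrier. The forecaster assumed that the products would lie above the reactant, and that the transition state would therefore be late. It mistook C1-N3 for the weaker ring bond, though in such a tetrazole the N-N bond N6-N2 is weaker, and it reasoned that C1 would already be building its triple bond to N7. On that reasoning, C1-N3 should be the longer of the two at the saddle point, and N6-N2 should be the shorter.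

For the energies that follow, unless something else is named, an energy here is an electronic energy at PBE0-D3(BJ)/def2-TZVP on geometries from B3LYP-D3(BJ)/def2-SVP in the gas phase, and a barrier is counted from the reactant at its lowest located minimum. The calculation gives a reaction energy of 31.7 kcal/mol in electronic energy between the separate, relaxed molecules of the two sides at PBE0-D3(BJ)/def2-TZVP//B3LYP-D3(BJ)/def2-SVP in the gas phase. For the climb itself it has a barrier of 51.2 kcal/mol in electronic energy above the reactant at its lowest located minimum at PBE0-D3(BJ)/def2-TZVP//B3LYP-D3(BJ)/def2-SVP in the gas phase. The blind forecast of 42.0 kcal/mol for the barrier in electronic energy above the reactant at its lowest located minimum at PBE0-D3(BJ)/def2-TZVP//B3LYP-D3(BJ)/def2-SVP in the gas phase was 9.2 kcal/mol too low.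

The path has a single stage, and its saddle point has a single imaginary frequency of 431i cm-1. Of the stretching of the two breaking bonds in the imaginary mode, C1-N3 makes up 87%. The bond on carbon shows a C1-N3 distance of 1.36 Å at the reactant end of the path and a C1-N3 distance of 1.81 Å at the transition state. The forecast of 2.15 Å for C1-N3 was 0.34 Å too long. On the nitrogen side, the optimised structures have an N6-N2 distance of 1.33 Å at the reactant end of the path and an N6-N2 distance of 2.21 Å at the transition state. The forecast of 1.95 Å for N6-N2 was 0.26 Å too short.

For the electronic picture, bond orders are Wiberg bond orders in the IAO basis and charges are IAO charges, at B3LYP-D3(BJ)/def2-SVP. The bond order of C1-N3 at the transition state, 0.51, is larger than that of N6-N2, 0.30. The bonds that stay in the fragments carry a C1-N7 bond order of 1.86 at the transition state, an N2-N3 bond order of 2.54 and an N7-N6 bond order of 1.47. The methyl-bearing nitrogen has N6 with a charge of 0.15 e at the reactant end of the path and N6 with a charge of -0.18 e at the transition state. The departing nitrogen bonded to C1 has N3 with a charge of -0.22 e at the reactant end of the path and N3 with a charge of -0.05 e at the transition state.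

How far have the bonds come? C1-N3 has covered 63% of the way to its product bond order, and N6-N2 has covered 77% of the way to its product bond order. Along the path C1-N3 lags behind N6-N2. The two breaking bonds have made 70% of their change in bond order on average at the transition state, with a synchronicity of 0.90 at the transition state. On the position of the saddle point, the blind forecast that the transition state would be late holds: the saddle point is late. With the geometries unchanged, a better level, ωB97M-V/def2-TZVP, gives this step a reaction energy of +27.2 kcal/mol.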